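What the forecaster could see: the two structures, the bonds that change, the level and the medium. What it could not see: any number of the calculation. The step as drawn is `C[N:2]1[C:5](=[O:3])[C:8](=[O:7])[CH:4]=[C:10]1C1CC1>>C/[N:2]=[C:10](\C1CC1)[CH:4]=[C:8]=[O:7].[C-:5]#[O+:3]`. As drawn, from left to right, this step is a loss of carbon monoxide from a pyrrole-2,3-dione to an imidoylketene.

Reading the drawing: the ring has five atoms, N2, C5, C8, C4 and C10. C5 carries O3 and C8 carries O7, so the ring holds two adjacent carbonyl groups. N2 bears a methyl group, C10 bears a cyclopropyl group, and C4 and C10 share the ring double bond. Two bonds break, N2-C5 and C5-C8, and C5 leaves with O3 as carbon monoxide. C5-O3 rises to a triple bond, and the remaining atoms open into a chain: N2-C10 rises to a double bond, C4-C10 drops to a single bond, C8-C4 rises to a double bond, and C8 with O7 becomes the ketene end.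

The forecaster reasoned that a bond between two adjacent carbonyl carbons would be intrinsically weak, and that C8 would take on ketene character as electron density shifted. N2-C5 was expected to resist stretching because it would have amide-type partial double-bond character from the nitrogen lone pair. At the transition state C5-C8 should therefore be well elongated, while N2-C5 should be stretched only modestly beyond a normal single bond. The forecaster reasoned that the breaking of a carbon-carbon bond would keep the barrier from coming out small. The forecaster concluded that one bond would be far advanced and the other only partly, so that the transition state would be central, with neither end dominant.

Now the computed structures. The ring starts with N2-C5 measuring 1.40 Å at the reactant end of the path, and the path then brings N2-C5 measuring 2.09 Å at the transition state. For this bond, the forecast of 1.62 Å for N2-C5 was 0.47 Å too short. On the other side of C5, the path runs from C5-C8 measuring 1.57 Å at the reactant end of the path to C5-C8 measuring 2.37 Å at the transition state. The forecast of 2.15 Å for C5-C8 was 0.22 Å too short.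

The optimised saddle point has a single imaginary frequency of 196i cm-1. Of the stretching of the two breaking bonds in the imaginary mode, N2-C5 makes up 38%, and of the stretching of the two breaking bonds in the imaginary mode, C5-C8 makes up 62%.

Next, the electronic side of the same geometry. The bond orders are of Wiberg's kind, in the IAO basis and the charges are IAO charges, at B3LYP-D3(BJ)/def2-SVP. The two breaking bonds show a bond order of 0.32 for N2-C5 at the transition state and a bond order of 0.19 for C5-C8. The open chain shows a bond order of 1.69 for N2-C10, a bond order of 1.54 for C8-C4 and a bond order of 1.12 for C4-C10. The two carbon-oxygen bonds stand at a bond order of 2.31 for C5-O3 and a bond order of 2.01 for C8-O7. C5 carries 0.38 e on C5 at the reactant end of the path, then 0.15 e on C5 at the transition state. C8 carries 0.30 e on C8 at the reactant end of the path, then 0.45 e on C8 at the transition state.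

How far along the path is this point? N2-C5 stands at 74% of its change in bond order, and C5-C8 stands at 78% of its change in bond order. The two breaking bonds have made 76% of their change in bond order on average. Beside that stands a synchronicity of 0.97 at the transition state. The two breaking bonds are closer in their progress than in the forecast, which had one far advanced and the other only partly. Along the path the bonds change in one stage. On the position of the saddle point between the two ends, the blind forecast that the transition state would be central does not hold: this is a late transition state.

Energies last, and the convention comes with them: unless something else is named, an energy here is an electronic energy at ωB97M-V/def2-TZVP on geometries from B3LYP-D3(BJ)/def2-SVP in the gas phase, and a barrier is counted from the minimum at the reactant end of the path. For the overall step, the computed value is a reaction energy of 30.4 kcal/mol in electronic energy between the minima at the two ends of the path at ωB97M-V/def2-TZVP//B3LYP-D3(BJ)/def2-SVP in the gas phase. The climb comes out as a barrier in electronic energy above the minimum at the reactant end of the path at ωB97M-V/def2-TZVP//B3LYP-D3(BJ)/def2-SVP in the gas phase that comes to 43.7 kcal/mol. The blind forecast of 37.0 kcal/mol for the barrier in electronic energy above the minimum at the reactant end of the path at ωB97M-V/def2-TZVP//B3LYP-D3(BJ)/def2-SVP in the gas phase was 6.7 kcal/mol too low.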